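Which bonds change, and at which atoms, in the step `O=C1NC[CH2:5][O:8]1>>[H][H].O=C1NC[C-:5]=[O+:8]1`? The reactant `O=C1NC[CH2:5][O:8]1` is a cyclic carbamate, and its ring has five atoms: one oxygen, the carbonyl carbon, one nitrogen bearing a hydrogen, and two methylene carbons. Every atom of this molecule is drawn without a formal charge. C5 is the methylene carbon bonded to the ring oxygen O8; it bears H5a and H5b, and its other ring neighbour is the methylene carbon that carries the nitrogen. O8 links C5 to the carbonyl carbon, so the carbonyl group stands next to O8 and one atom away from C5. A class means here the same pattern of bonds that form, break or change their order, between the same elements; its members are steps of two public data sets, computed anew.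

The two hydrogens that react sit on one carbon, C5, and O8 is the only heteroatom attached to that carbon. The carbonyl group, the nitrogen with its hydrogen and the second methylene carbon stay as drawn. Two bonds break, C5-H5a and C5-H5b. One bond forms, H5a-H5b, between the two hydrogens that C5 gives up, and this gives the hydrogen molecule `[H][H]`. C5-O8 rises to a double bond. At the saddle point C5, H5a and H5b form a ring of three atoms, and C5-O8 lies outside that ring. In the ring product `O=C1NC[C-:5]=[O+:8]1`, the new feature is the carbon-oxygen double bond: C5 now bears a formal negative charge and has just its two ring neighbours, while O8 bears a formal positive charge.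

Gas phase, electronic energies, barriers from the minimum at the reactant end of the path; the geometries come from B3LYP-D3(BJ)/def2-SVP. From B3LYP/def2-SVP to B3LYP-D3(BJ)/def2-SVP this step's barrier goes from 90.6 kcal/mol to 89.9 kcal/mol: by -0.7 kcal/mol. Of its class 75 steps are computed alike: for them that move has a median of -0.7 kcal/mol, and eight of ten lie between -0.9 kcal/mol and -0.5 kcal/mol: this step lies inside that span. Add the class's median to a barrier at B3LYP/def2-SVP: in eight of ten or more of these steps the sum lay within 0.2 kcal/mol of the barrier at B3LYP-D3(BJ)/def2-SVP; on a next step of the class allow for as much. On this step itself 90.6 kcal/mol with the median added gives 89.9 kcal/mol, 0.0 kcal/mol from the 89.9 kcal/mol at B3LYP-D3(BJ)/def2-SVP: within that allowance; without the median added the miss is 0.7 kcal/mol; this step is itself among the 75 steps counted.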